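Start with what stays the same on both sides of the step: every bond, the amide with its pyridine ring, the four-membered ring with its hydroxyl group, and the ether link to the six-membered ring of the fused bicycle. Here is the molecule.

`c1(NC(=O)[C@H](CN2CC(C2)O)Oc2c3[c:2]([n:4]cn2)[n:9]([n:1]c3)-[c:6]2[c:5](ccc[c:7]2[F:8])[Cl:3])ncccc1`

The moving part is the bond N9-C6, which joins the five-membered ring of the bicycle to a benzene ring carrying a pair of halogens. The origin of the energies and geometries is a neural network potential, OrbMol v2. What kind of motion do you have here? What happens here is the passage of two joined aromatic rings through a common plane. Which atoms deserve your attention? Next to the axis, C7 bears a fluorine, C5 bears a chlorine, C2 belongs to a fused ring and N1 is bare. Which partners meet on the way through? In the flat form C2 lines up with C5, and N1 with C7.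

The forecaster reasoned from the drawing that the turn would push both halogens into the plane of the bicycle at once. The chlorine had to pass the ring-fusion carbon and also met the lone pair of N4, and the forecaster judged this the harder contact, for it combined bulk with lone-pair repulsion. The fluorine faced the lone pair of N1, a contact thought small in bulk but electrostatically repulsive. The five-membered ring splayed its outer bond and opened both gaps, and neither N1 nor N4 carried a hydrogen, so the barrier was put lower than in a comparable trisubstituted biphenyl. Opening angles at N9 and C6 and a chlorine bending out of plane could relieve some strain, yet the forecaster still called the barrier substantial. The side chain lay too far away to matter beyond small electronic effects. At the start, the forecaster pictured rings strongly twisted but short of perpendicular, allowed by weak conjugation through N9 and the absence of a peri hydrogen.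

Now turn to the calculation. How far apart do the ring planes stand? The twist of one ring against the other is about 75° in the starting form, 1° at the top of the barrier and about 75° in the final form. For the twist at the start the forecast was 68°, about 7° too narrow. Next, follow the geometry around the axis. The torsion C2-N9-C6-C7 measures 180° at the top of the barrier. N9-C6 is 1.41 Å in the starting form, 1.45 Å at the top of the barrier and 1.41 Å in the final form. In the starting form the angle N9-C6-C7 is 120°, at the top of the barrier 119°, in the final form 120°. Now look at the contacts. Where C2 passes C5, N4···Cl3 closes to 2.81 Å at the top of the barrier. At the top of the barrier, where N1 meets C7, N1···F8 is down to 2.41 Å. What does the passage cost you? Values are gas-phase electronic energy, counted from the starting form. The rotation goes through a saddle point 22.8 kcal/mol above the start. One starting conformer underlies the barrier. The guess for the barrier, 14.5 kcal/mol, lay 8.3 kcal/mol too low. The potential was trained to match ωB97M-V with def2-TZVPD. Where does the step finish? The end lies at 0.0 kcal/mol against the start, which counts as level. And what about the other route around the axis? The passage with C2 facing C7 was not computed.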